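As drawn, the reactant `Oc1ccc(/[CH:6]=[CH:4]/[CH2:2][O:1][CH:5]=[CH2:7])cc1` is an allyl vinyl ether. The oxygen O1 links the methylene carbon C2 to the vinyl carbon C5, whose partner C7 is an unsubstituted methylene end. On the allyl side C2 is joined to C4, and C4 is doubly bonded to C6 in the trans arrangement. C6 bears a phenyl ring with a hydroxyl group at the para position; that hydroxyl group is separated from the reacting atoms by the whole ring.

Both paths change the same bonds. C7-C6 forms and O1-C2 breaks. C5-O1 rises to a double bond, as does C2-C4, while C7-C5 drops to a single bond, and so does C4-C6. The outcome is an aldehyde with a terminal vinyl group and a new stereocentre at C6. In either path the reacting atoms form a ring of six atoms at the transition state, and the fork lies in the shape of that ring alone. As drawn, the chair path leads to `C=C[C@H](CC=O)c1ccc(O)cc1`, the boat path to its mirror image `C=C[C@@H](CC=O)c1ccc(O)cc1`. The hand drawn is arbitrary: the reactant is achiral, and each path gives both enantiomers.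

From the structures alone, the forecaster reasoned that a chair would let the six atoms stagger and would leave the aryl group on C6 pointing outward. The forecaster pictured the boat as eclipsing the two chains, with the aryl group pushed over the ring toward the oxygen end, and expected a penalty from that. Conjugation of the aryl group with C6 was thought to serve both shapes alike, and the remote hydroxyl group should not tell them apart. The forecaster expected that the chair path would have the lower barrier by a clear margin.

A convention for the energies is needed at this point: the level is ωB97M-V/def2-TZVP//B3LYP-D3(BJ)/def2-SVP in the gas phase and the energies are given in electronic energy, unless something else is named; a barrier is counted from the reactant at its lowest located minimum. On the ordering of the two barriers, the blind forecast that the chair path would have the lower barrier holds: the barrier in electronic energy above the reactant at its lowest located minimum at ωB97M-V/def2-TZVP//B3LYP-D3(BJ)/def2-SVP in the gas phase on the boat path, 37.3 kcal/mol, is higher than that on the chair path, 33.2 kcal/mol. The blind forecast of 5.0 kcal/mol for the gap by which the chair path would lie below the other, both barriers taken in electronic energy above the reactant at its lowest located minimum at ωB97M-V/def2-TZVP//B3LYP-D3(BJ)/def2-SVP in the gas phase, came out 0.9 kcal/mol too large, which counts as a hit.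

The two saddle points can now be followed in turn. The optimised chair structure has C7-C6 at 2.40 Å and O1-C2 at 2.01 Å at the chair transition state. In the boat the same two contacts appear as C7-C6 at 2.49 Å and O1-C2 at 2.08 Å at the boat transition state. To judge how far these bonds have come a definition is required: bond orders are Wiberg bond orders in the IAO basis, at B3LYP-D3(BJ)/def2-SVP. By that count, the two forming and breaking bonds have made 45% of their change in bond order on average at the chair transition state, and O1-C2 is further along than C7-C6 at the chair transition state. Turning to the boat, the two forming and breaking bonds have made 47% of their change in bond order on average at the boat transition state, and O1-C2 is further along than C7-C6 at the boat transition state. As to their place along the path, the transition state is central in both paths.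

For the products, which are mirror images, the reaction energy in electronic energy between the separate, relaxed molecules of the two sides at ωB97M-V/def2-TZVP//B3LYP-D3(BJ)/def2-SVP in the gas phase on the chair path, -13.0 kcal/mol, and that on the boat path, -13.0 kcal/mol, are about the same. Between the barriers, the calculation finds that the barrier in electronic energy above the reactant at its lowest located minimum at ωB97M-V/def2-TZVP//B3LYP-D3(BJ)/def2-SVP in the gas phase of the boat path lies 4.1 kcal/mol above that of the chair path. Accordingly the chair path is favoured over the boat path, of the paths computed.

What sets the two transition states apart is taken one quantity at a time. For the forming bond, C7-C6 at the boat transition state, 2.49 Å, is longer than that bond at the chair transition state, 2.40 Å. For the mean progress, the mean share of their change in bond order that the two forming and breaking bonds have made at the chair transition state, 45%, and that at the boat transition state, 47%, are about the same. For the evenness of the bond changes, the synchronicity at the boat transition state, 0.57, is smaller than that at the chair transition state, 0.65. At the level of the geometries themselves, the barrier in electronic energy above the reactant at its lowest located minimum at B3LYP-D3(BJ)/def2-SVP in the gas phase on the chair path, 27.7 kcal/mol, is lower than that on the boat path, 30.7 kcal/mol.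

And the length of the breaking bond at the transition state?

In this pair the lower barrier in electronic energy above the reactant at its lowest located minimum at ωB97M-V/def2-TZVP//B3LYP-D3(BJ)/def2-SVP in the gas phase goes with the shorter O1-C2 distance at the transition state.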